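`C[C:9]1=[C:3](C=O)[CH2:5][S:2](=O)(=O)[CH2:8]1>>C[C:9]([C:3](C=O)=[CH2:5])=[CH2:8].O=[S:2]=O`

`C[C:9]1=[C:3](F)[CH2:5][S:2](=O)(=O)[CH2:8]1>>C[C:9]([C:3](F)=[CH2:5])=[CH2:8].O=[S:2]=O`

Each of the two reactions drawn here, read from left to right, is a cheletropic loss of sulfur dioxide from a 3-sulfolene to a diene.

Both reactions share one skeleton and one set of bond changes. Each reactant is a five-membered ring of four carbon atoms and one sulfur atom, with two oxygen atoms double-bonded to the sulfur. The ring runs S2, C5, C3, C9, C8 and back to S2. The ring double bond joins C3 and C9, C5 and C8 are methylene carbons flanking the sulfur, and C9 carries a methyl group. As drawn, no bond forms in either reaction, and two break: C5-S2 and C8-S2. In the same step, C5-C3 rises to a double bond, C9-C8 rises to a double bond, and C3-C9 drops to a single bond. The one change between the two reactions stands on C3: the formyl member carries a formyl group there, and the fluoro member a fluorine atom. C3 is an atom of the ring double bond; it holds neither of the two bonds that break, and it is bonded directly to C5, an atom that loses its bond to S2. The group stays on C3 throughout. The products of each reaction are sulfur dioxide, built from S2 and its two oxygen atoms, and an open-chain diene with double bonds C5-C3 and C9-C8, the methyl group on C9 and the member's own group on C3.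

The energies in both media rest on the geometries optimised in the gas phase; for either member a barrier is the height above the reactant at its lowest located minimum; the numbers compared are electronic energies at B3LYP-D3(BJ)/def2-SVP; no lower barrier is named where the two lie within 1.0 kcal/mol.

For the formyl member the barrier in the gas phase is 21.5 kcal/mol, for the fluoro member it is 20.0 kcal/mol; the gap is 1.5 kcal/mol, and the lower barrier is the fluoro member's.

In a conductor-like polarizable continuum model of acetonitrile the barrier is 24.6 kcal/mol for the formyl member and 20.9 kcal/mol for the fluoro member; the gap is 3.7 kcal/mol, and the lower barrier is the fluoro member's.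

With the change of medium the formyl member's barrier moves by +3.1 kcal/mol and the fluoro member's by +0.9 kcal/mol; taken as the fluoro member's barrier less the formyl member's, the gap is -1.5 kcal/mol in the gas phase and -3.7 kcal/mol in the conductor-like model of acetonitrile, a move of 2.2 kcal/mol.

Over 397 counted pairs, made of 293 reactions of this class, the sizes of the moves have these medians: 0.9 kcal/mol for a barrier, 0.7 kcal/mol for a gap; for eight of ten gaps the move is 1.5 kcal/mol or less; of the 225 pairs whose gap is called in the gas phase, the order in the conductor-like model of acetonitrile is the same in 173, the reverse in 1 and too close to call in 51; this pair is among those counted.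

Turning to a further pair of the class, carry the gap over from the gas phase to the conductor-like model of acetonitrile unchanged and allow 1.5 kcal/mol, which covers eight cases of ten; the barriers themselves move somewhat further: 0.9 kcal/mol in the median against 0.7 kcal/mol, less than twice as far; how true the continuum model is lies outside these numbers.

For this pair the gap's move is 2.2 kcal/mol: beyond the 1.5 kcal/mol that covers eight cases of ten; the pair's order holds: the fluoro member has the lower barrier in the gas phase and in the conductor-like model of acetonitrile.

How often such an estimate holds was counted on some computed cases of the class; for further cases it may hold less often.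

B3LYP-D3(BJ)/def2-SVP puts the gas-phase barriers too low: on the same geometries ωB97M-V/def2-TZVP gives 35.7 kcal/mol for the formyl member and 33.9 kcal/mol for the fluoro member.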